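`O=[C:1]1[CH:6]=[C:8](c2ccncc2)[C@@H:7]1F>>O=[C:1]=[CH:6]/[C:8](c1ccncc1)=[CH:7]\F`

`O=[C:1]1[CH:6]=[C:8](C2OCCO2)[C@H:7]1F>>O=[C:1]=[CH:6]/[C:8](C1OCCO1)=[CH:7]\F`

Taken from left to right as drawn, the one reaction is an electrocyclic ring opening of a cyclobutenone to a vinylketene and so is the other.

The single change between the two structures is the group on C8: a pyridine ring in the 4-pyridyl member, a five-membered ring with two oxygens in the 1,3-dioxolan-2-yl member. The left-hand side of each reaction is a four-membered ring of C1, C6, C8 and C7. In that ring C1 carries the carbonyl oxygen, C6 carries one hydrogen and a double bond to C8, and C7 carries fluorine and one hydrogen. The right-hand side of each reaction is an open chain of the same four carbons, with a ketene unit at C1 and C6 and fluorine on the terminal carbon C7. In both members C1-C7 breaks, C6-C8 drops to a single bond, C1-C6 rises to a double bond, and C8-C7 rises to a double bond. On each side the changed group sits on C8, itself one of the atoms whose bonds change. The group is attached through the ring carbon opposite nitrogen in the 4-pyridyl member and through the ring carbon between the two oxygens in the 1,3-dioxolan-2-yl member.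

A difference of 1.0 kcal/mol or less is too close to call; above that, the lower reaction energy is the more negative or less positive one; the reaction energies compared are electronic ones, from the single level B3LYP-D3(BJ)/def2-SVP; reactants and products keep their gas-phase structures, and the solvent model is applied to these in a single-point calculation; right-hand side less left-hand side, taken between the reactant and the product, each at its lowest located minimum: that is either member's reaction energy. Taken in the gas phase, the reaction energy is -3.7 kcal/mol in the 4-pyridyl member's case and -9.3 kcal/mol in the 1,3-dioxolan-2-yl member's; the 1,3-dioxolan-2-yl member's reaction energy is the lower of the two, by 5.6 kcal/mol. In a conductor-like polarizable continuum model of acetonitrile the 4-pyridyl member shows a reaction energy of -1.1 kcal/mol, the 1,3-dioxolan-2-yl member one of -7.4 kcal/mol: a difference of 6.3 kcal/mol, and the 1,3-dioxolan-2-yl member lies lower. Subtracting the 4-pyridyl member's reaction energy from the 1,3-dioxolan-2-yl member's gives the energy of a formal exchange: the 1,3-dioxolan-2-yl member's reaction forwards, the 4-pyridyl member's backwards. Between the gas phase and the conductor-like model of acetonitrile the shifts in reaction energy are +2.6 kcal/mol for the 4-pyridyl member, +1.9 kcal/mol for the 1,3-dioxolan-2-yl member; with its sign, the difference is -5.6 kcal/mol before and -6.3 kcal/mol after the change, 0.7 kcal/mol apart. Within the class (275 counted pairs from 256 reactions), signs aside, the median is 1.8 kcal/mol for a reaction energy's shift and 0.5 kcal/mol for a difference's change, and 1.0 kcal/mol bounds the change in eight pairs out of ten; ranking is possible in the gas phase for 198 pairs: in the conductor-like model of acetonitrile the ranking comes out the same in 184, opposite in none, too close to call in 14; this pair was itself counted. For a pair of the class that was not counted, estimate the difference in the conductor-like model of acetonitrile by the one in the gas phase; eight times out of ten the two lie within 1.0 kcal/mol; of the 198 ranked pairs the ranking survives in 184; single reaction energies are shifted at least twice as much, 1.8 kcal/mol against 0.5 kcal/mol in the median; whether the continuum model is right in itself, these counts do not say. In this pair the difference changes by 0.7 kcal/mol, within the rule's 1.0 kcal/mol; in the gas phase as in the conductor-like model of acetonitrile, the lower reaction energy belongs to the 1,3-dioxolan-2-yl member.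

How often such an estimate holds was counted on some computed cases of the class; for further cases it may hold less often.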